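`C[Si](C)(C)Oc1cc[n:1]cc1.[CH2:9]1[O:3][O:6]1`

The nitrogen N1 of the pyridine carries no substituent, and both ring atoms next to it are unsubstituted carbons; the trimethylsiloxy group stands on the ring carbon para to N1. The partner is a three-membered ring of C9, O3 and O6, in which C9 is an unsubstituted methylene. The step as drawn is `C[Si](C)(C)Oc1cc[n:1]cc1.[CH2:9]1[O:3][O:6]1>>C[Si](C)(C)Oc1cc[n+:1]([O-:3])cc1.[CH2:9]=[O:6]`. N1-O3 forms, O3-O6 and O3-C9 break, and O6-C9 rises to a double bond. The step drawn here, read from left to right, is an oxidation of a pyridine at nitrogen to its N-oxide by a dioxirane.

The forecaster pictured the lone pair on N1 attacking O3 along the axis of the weak peroxide bond. It reasoned that the siloxy oxygen would make N1 a better nucleophile than the nitrogen of plain pyridine. The forecaster argued that the unsubstituted C9 would leave O3 unhindered and the peroxide bond as weak as it gets in this class. The forecaster concluded that little reorganization would be needed before the new bond starts forming. The forecaster inferred a value for the electronic barrier from these points. The forecaster reasoned that the para siloxy group would stabilise the new N1-O3 bond. It expected the opening of the three-membered ring and the full carbon-oxygen double bond to drive the step. It reasoned that these gains should outweigh the lost peroxide bond and the lost carbon-oxygen single bond. The forecaster inferred a value for the reaction energy from that balance.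

How high does the step stand? What follows is electronic energy at ωB97M-V/def2-TZVP on geometries from B3LYP-D3(BJ)/def2-SVP in the gas phase, with each barrier counted from the separated molecules, wherever nothing else is named. The calculation places the saddle point at a barrier of 19.0 kcal/mol above the separated molecules, in electronic energy at ωB97M-V/def2-TZVP//B3LYP-D3(BJ)/def2-SVP in the gas phase. The blind forecast of 10.0 kcal/mol for the barrier in electronic energy above the separated molecules at ωB97M-V/def2-TZVP//B3LYP-D3(BJ)/def2-SVP in the gas phase lies 9.0 kcal/mol under the calculated value.

That number is one quantity among several for the same saddle point, and the kind of energy comes next. Adding zero-point energy gives a barrier of 19.0 kcal/mol above the separated molecules, in electronic energy with zero-point energy at ωB97M-V/def2-TZVP//B3LYP-D3(BJ)/def2-SVP in the gas phase. The enthalpy of activation is the heat taken up at constant pressure in carrying the separated molecules to the saddle point. Enthalpy then stands at a barrier of 19.0 kcal/mol above the separated molecules, in enthalpy at ωB97M-V/def2-TZVP//B3LYP-D3(BJ)/def2-SVP in the gas phase. Free energy brings a barrier of 29.4 kcal/mol above the separated molecules, in free energy (harmonic, 1 atm) at ωB97M-V/def2-TZVP//B3LYP-D3(BJ)/def2-SVP in the gas phase. Treating the low modes after Grimme brings a barrier of 30.5 kcal/mol above the separated molecules, in free energy (low modes after Grimme, 1 atm) at ωB97M-V/def2-TZVP//B3LYP-D3(BJ)/def2-SVP in the gas phase. After the change of standard state, the harmonic treatment stands at a barrier of 27.5 kcal/mol above the separated molecules, in free energy (harmonic, 1 M) at ωB97M-V/def2-TZVP//B3LYP-D3(BJ)/def2-SVP in the gas phase. The treatment of low modes there comes to a barrier of 28.6 kcal/mol above the separated molecules, in free energy (low modes after Grimme, 1 M) at ωB97M-V/def2-TZVP//B3LYP-D3(BJ)/def2-SVP in the gas phase. The same kinds of energy can be compared at the level of the geometry. There, going from electronic energy to free energy (harmonic, 1 atm) at B3LYP-D3(BJ)/def2-SVP in the gas phase raises the barrier, counted from the separated molecules, by 10.4 kcal/mol. For the other standard state, going from electronic energy to free energy (harmonic, 1 M) at B3LYP-D3(BJ)/def2-SVP in the gas phase raises the barrier, counted from the separated molecules, by 8.5 kcal/mol.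

The level of theory is the other thing that can be varied on these same structures. With the saddle point and the minima on both sides kept as optimised at B3LYP-D3(BJ)/def2-SVP, the barrier in electronic energy above the separated molecules in the gas phase comes to 8.0 kcal/mol at B3LYP-D3(BJ)/def2-SVP, 11.4 kcal/mol at B3LYP/6-31G(d), 16.7 kcal/mol at ωB97X-D/def2-SVP, 17.6 kcal/mol at ωB97X-D/def2-TZVP and 19.0 kcal/mol at ωB97M-V/def2-TZVP. Against the geometry's own level, from B3LYP-D3(BJ)/def2-SVP to B3LYP/6-31G(d)//B3LYP-D3(BJ)/def2-SVP the barrier, counted from the separated molecules, rises by 3.4 kcal/mol; both barriers are in electronic energy in the gas phase. In the same comparison, from B3LYP-D3(BJ)/def2-SVP to ωB97X-D/def2-SVP//B3LYP-D3(BJ)/def2-SVP the barrier, counted from the separated molecules, rises by 8.7 kcal/mol; both barriers are in electronic energy in the gas phase. Likewise, from B3LYP-D3(BJ)/def2-SVP to ωB97X-D/def2-TZVP//B3LYP-D3(BJ)/def2-SVP the barrier, counted from the separated molecules, rises by 9.6 kcal/mol; both barriers are in electronic energy in the gas phase.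

The step leads on to the products. The path delivers a -24.0 kcal/mol reaction energy between the minima at the two ends of the path, in electronic energy at ωB97M-V/def2-TZVP//B3LYP-D3(BJ)/def2-SVP in the gas phase. The geometry's own level gives a -30.5 kcal/mol reaction energy between the minima at the two ends of the path, in electronic energy at B3LYP-D3(BJ)/def2-SVP in the gas phase. The separate molecules show a -24.7 kcal/mol reaction energy between the separate, relaxed molecules of the two sides, in electronic energy at ωB97M-V/def2-TZVP//B3LYP-D3(BJ)/def2-SVP in the gas phase. The blind forecast of -32.0 kcal/mol for the reaction energy in electronic energy between the separate, relaxed molecules of the two sides at ωB97M-V/def2-TZVP//B3LYP-D3(BJ)/def2-SVP in the gas phase lies 7.3 kcal/mol under the calculated value.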